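Picture what the forecaster had on the desk: the two drawn reactants, the drawn product, and a note of which bonds change. It had no geometry, no energy, no bond order, no charge. You can put yourself in the same seat. One reactant is `C[C:7](C)=[CH:9]N`, with a double bond between C7 and C9; C7 carries two methyl groups and C9 carries an amino group. The other reactant is `[H]/N=[CH:2]/[NH2:8]`, where C2 sits between an imine nitrogen and the amino nitrogen N8. The product is a single molecule, `[H]/N=[CH:2]/[C:7](C)(C)[CH:9](N)[NH2:8]`.

What has to change between these drawings? C7-C2 forms, C9-N8 forms, and N8-C2 breaks. C7-C9 drops to a single bond. The four reacting atoms C2, C7, C9 and N8 make a ring of four atoms at the transition state.

How did the forecaster get from there to a barrier? The forecaster reasoned that a four-centre addition of a single bond over an alkene should be electronically unfavourable. It expected some relief from polarity, with C7 pictured as the attacking carbon and C2 as the carbon that would accept it. The forecaster thought that the amino group on C9 could support positive charge there. On the other side of the ledger, the forecaster argued that the formamidine would give up its conjugation. It also expected an amino group without an extra proton to be a poor leaving group in the gas phase. From these points the forecaster concluded that the barrier should be high.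

And the geometry? The forecaster pictured the main motion at the transition state as the handing over of N8 from C2 to C9. It therefore expected N8-C2 to be markedly stretched there. It reasoned that C9 would have small need of bonding to N8, so the forecaster expected C9-N8 to be long. The forecaster judged that an advanced C7-C2, a partly broken N8-C2 and an incomplete C9-N8 should average to a central transition state.

The energies are electronic energies at B3LYP-D3/TZVP in the gas phase, each side as the set optimised it, each molecule on its own: the energies and the saddle point come from the RGD1 data set, which assigned the saddle point to this reaction with a trained classifier and reports no path followed from it at a DFT level. Ours are the bond orders (Wiberg, IAO basis) and the IAO charges, at B3LYP-D3(BJ)/def2-SVP on the set's geometries.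

Begin with the geometry, as you would with any saddle point. The new carbon-carbon contact appears as C7-C2 measuring 1.66 Å at the transition state. Where does the migrating nitrogen stand? On the side of its new partner the optimised structure has C9-N8 measuring 1.94 Å. For this distance, the forecast of 2.10 Å for C9-N8 is 0.16 Å longer than the calculated value. On the side of its old partner you find N8-C2 measuring 1.55 Å. The forecast of 1.75 Å for N8-C2 is 0.20 Å longer than the calculated value.

Lengths are one measure; bond orders are another. The saddle point shows C7-C2 with a bond order of 0.76, C9-N8 with a bond order of 0.49 and N8-C2 with a bond order of 0.82. The former double bond appears as C7-C9 with a bond order of 1.03. How far has each bond come? As shares of the whole change: C7-C2 has made 78% of its change in bond order, and C9-N8 has made 48% of its change in bond order. For the breaking bond, N8-C2 has made 32% of its change in bond order. Now put the three on one scale: on average the three forming and breaking bonds stand at 52% of their change in bond order. On the position of the transition state, the blind forecast that the transition state would be central holds: the saddle point is central.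

Now the energies, and take the two sides of the equation before the climb. Between reactants and product the calculation finds a reaction energy of -5.1 kcal/mol. For the way back there is a 55.5 kcal/mol reverse barrier above the product. How high is the forward climb? It comes out as a barrier above the separate reactants that comes to 50.4 kcal/mol. Set against that number, the blind forecast of 55.0 kcal/mol for the barrier lies 4.6 kcal/mol over the calculated value.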